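On seeing `NC=O` and `OO` side by side, the forecaster thought of a four-centre expulsion of a hydrogen molecule. The drawn structures say what must change. In the reactants `N[CH:8]=O` and `O[OH:3]`, H8 sits on the carbonyl carbon C8, and H3 sits on the peroxide oxygen O3. In the products `[H][H]` and `N[C:8](=O)[O:3]O`, the two hydrogens are bonded to each other and O3 is bonded to C8. Two bonds form, H8-H3 and C8-O3. Two bonds break, C8-H8 and O3-H3. The four reacting atoms make a ring of four atoms at the transition state.

The forecaster reasoned that nothing in the structures offered a polar or radical shortcut for uniting the two hydrogens. It reasoned that the amino group feeds electron density into the carbonyl, so that C8 would be a weaker electrophile and its bond to H8 would be somewhat stronger. The distal hydroxyl group was thought to make O3 a poorer nucleophile than an alcohol oxygen. The barrier was therefore expected to lie in the range that the forecaster thought typical of four-centre eliminations of molecular hydrogen. The forecaster judged the driving force to be slight, and it reasoned that such a driving force would give no ground for an early transition state. Bond making and bond breaking should then both stand near the middle of their change, so the forecaster expected a central transition state. The forecaster pictured C8-H8 as stretched beyond its normal length at that point, and it pictured the incipient C8-O3 contact as long.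

The RGD1 data set reports no path followed from this saddle point at a DFT level; it assigned the saddle point to this reaction with a trained classifier. The saddle point and the energies are the set's: electronic energies at B3LYP-D3/TZVP in the gas phase, each side as the set optimised it, each molecule on its own. Ours, at B3LYP-D3(BJ)/def2-SVP on the set's geometries, are the bond orders (Wiberg, IAO basis) and the IAO charges.

The geometry of the four-membered ring comes next, beginning with the new bond to carbon. The optimised saddle point has a C8-O3 distance of 1.80 Å at the transition state. For this contact, the forecast of 1.85 Å for C8-O3 is 0.05 Å longer than the calculated value and counts as a hit. The bond from carbon to hydrogen that breaks appears with a C8-H8 distance of 1.57 Å. The forecast of 1.48 Å for C8-H8 is 0.09 Å shorter than the calculated value and counts as a hit. The remaining two sides of the ring are an H8-H3 distance of 0.97 Å and an O3-H3 distance of 1.28 Å.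

Bond orders tell how much of each change is present in this one picture. Among the forming bonds, H8-H3 has made 42% of its change in bond order, and C8-O3 has made 48% of its change in bond order. Among the breaking bonds, C8-H8 has made 64% of its change in bond order, and O3-H3 has made 57% of its change in bond order. Across the ring, on average the four forming and breaking bonds stand at 53% of their change in bond order. As to the character of the saddle point, the blind forecast that the transition state would be central holds: the saddle point is central.

The energies close the account. The two sides differ by a reaction energy that comes to 2.3 kcal/mol. The back reaction faces a 66.9 kcal/mol reverse barrier above the separate products. In the forward direction the calculation finds a 69.3 kcal/mol barrier above the separate reactants. On that height, the blind forecast of 72.0 kcal/mol for the barrier lies 2.7 kcal/mol over the calculated value.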